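`CCC[CH2:7][OH:4].C1CC1[N:8]=[CH2:5]>>CCC[CH:7]=[O:4].C1CC1[NH:8][CH3:5]`

`CCC[CH2:7][OH:4].Brc1ccc([N:8]=[CH2:5])cc1>>CCC[CH:7]=[O:4].Brc1ccc([NH:8][CH3:5])cc1`

As drawn, from left to right, either reaction is an uncatalysed transfer of two hydrogens from an alcohol to an imine.

The alcohol is the same in both reactions: butanol, a straight four-carbon chain whose end carbon C7 carries the hydroxyl oxygen O4, with its hydrogen H4, and the hydrogen H7. Both imines also share a core, a terminal methylene carbon C5 doubly bonded to N8. The bond changes are common to the cyclopropyl member and the 4-bromophenyl member. H7-C7 breaks and H7-C5 forms, which moves H7 from carbon to carbon. O4-H4 breaks and H4-N8 forms, which moves H4 from oxygen to nitrogen. C7-O4 rises to a double bond, and C5-N8 drops to a single bond.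

The one group that is changed is the substituent on N8. In the cyclopropyl member it is a three-membered carbon ring. In the 4-bromophenyl member it is a six-membered aromatic carbon ring with bromine on the carbon opposite the one bound to N8. Either group is attached directly to N8, an atom that gains a bond to the former H4, and none of the group's own bonds forms or breaks. The products are butanal, with C7 and O4 as its carbonyl group, and a secondary amine. In that amine, N8 carries the former H4, the changed group and C5, now a methyl carbon that holds the former H7.

The geometries come from B3LYP-D3(BJ)/def2-SVP for both kinds of energy, the harmonic frequencies from the same level; no lower barrier is named where the two lie within 1.0 kcal/mol; the level and the medium stay the same throughout: B3LYP-D3(BJ)/def2-SVP, in the gas phase; both members' barriers are counted from the separated molecules; zero-point-corrected means that the zero-point energy of the harmonic vibrations is added to the electronic energy.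

In electronic energy the barrier is 19.2 kcal/mol for the cyclopropyl member and 14.5 kcal/mol for the 4-bromophenyl member: the two lie 4.7 kcal/mol apart, and the 4-bromophenyl member has the lower barrier.

The cyclopropyl member's barrier stands at 17.0 kcal/mol and the 4-bromophenyl member's at 12.1 kcal/mol in the zero-point-corrected energy; the gap is 4.9 kcal/mol, and the lower barrier is the 4-bromophenyl member's.

Going from electronic energy to the zero-point-corrected energy, the barrier of the cyclopropyl member moves by -2.2 kcal/mol, that of the 4-bromophenyl member by -2.4 kcal/mol; the 4-bromophenyl member's barrier less the cyclopropyl member's makes a gap of -4.7 kcal/mol before the change and of -4.9 kcal/mol after, a move of 0.2 kcal/mol.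

With 192 pairs of 189 reactions of this class counted, by size, the median move is 1.6 kcal/mol for a barrier and 0.2 kcal/mol for a gap, and eight gaps of ten move by 0.6 kcal/mol or less; where the gap is called in electronic energy, in 103 pairs, the order holds in the zero-point-corrected energy in 94, turns in none and is too close to call in 9; this pair is among those counted.

Turning to a further pair of the class, what the gap is in electronic energy serves as the estimate in the zero-point-corrected energy, and eight of ten stay within 0.6 kcal/mol of that; a barrier by itself moves by 1.6 kcal/mol in the median, at least twice as far as a gap (0.2 kcal/mol); how true the harmonic treatment is lies outside these numbers.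

The gap of this pair moves by 0.2 kcal/mol, which lies within the 0.6 kcal/mol that covers eight cases of ten; and the order stands: the lower barrier is the 4-bromophenyl member's in electronic energy and in the zero-point-corrected energy.

How often such an estimate holds was counted on some computed cases of the class; for further cases it may hold less often.

Outside that comparison, on the same geometries, the more reliable ωB97M-V/def2-TZVP gives electronic barriers of 29.6 kcal/mol for the cyclopropyl member and 25.5 kcal/mol for the 4-bromophenyl member.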